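`C[CH:6]=[N+:8]=[N-:4].c1cc(C[C:2]#[CH:1])co1`

Let us begin with the ring of five atoms in which the bonds change: C6, N8, N4, C2 and C1, going round. The diazo compound brings three atoms to this ring, C6, N8 and N4, and the alkyne brings two, C1 and C2. We write the whole reaction on the board: `C[CH:6]=[N+:8]=[N-:4].c1cc(C[C:2]#[CH:1])co1>>C[C@@H:6]1[N:8]=[N:4][C:2](Cc2ccoc2)=[CH:1]1`. As drawn, from left to right, this step is a 1,3-dipolar cycloaddition of a diazo compound to an alkyne.

We read the left side atom by atom. In `C[CH:6]=[N+:8]=[N-:4]`, C6 carries a methyl group and a hydrogen and is joined to the central nitrogen N8, which bears the formal positive charge; N4 is the terminal nitrogen and bears the formal negative charge. In `c1cc(C[C:2]#[CH:1])co1`, C1 is the terminal alkyne carbon with its hydrogen, and C2 carries the methylene group that links the alkyne to the furan ring.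

Now we read the right side, `C[C@@H:6]1[N:8]=[N:4][C:2](Cc2ccoc2)=[CH:1]1`. C6 keeps its methyl group and its hydrogen, C1 keeps its hydrogen, and C2 keeps the methylene group with the furan ring. Both formal charges are gone from the drawing. Two bonds form: C6-C1 and N4-C2. C6-N8 drops to a single bond. C1-C2 is drawn triple on the left and double on the right. N8 and N4 stand joined by a double bond on both sides as drawn.

We fix our terms at this stage. Unless something else is named, an energy here is an electronic energy at B3LYP-D3(BJ)/def2-SVP in the gas phase and a barrier is counted from the complex of the two partners. Bond orders are Wiberg bond orders in the IAO basis.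

Our eyes now go to C6 and C1, and to N4 and C2, the atom pairs of the two new bonds. The point at 1% of the stretch of the path in which the bonds change has an electronic energy at B3LYP-D3(BJ)/def2-SVP in the gas phase of 11.0 kcal/mol above the complex of the two partners, with 2.61 Å for C6-C1 (bond order 0.06), 2.65 Å for N4-C2 (0.05).

Where does the transition state lie? 29% of the stretch of the path in which the bonds change lies before the transition state.

How far have the two forming bonds come at that saddle point? At the transition state the two forming bonds stand, on average, at 25% of their change in bond order; under 40% counts as early and over 60% as late, so it is early; the per cent of the stretch measures something else, the place on the way.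

How high is the saddle point? The calculation finds a barrier of 17.6 kcal/mol at B3LYP-D3(BJ)/def2-SVP in the gas phase, in electronic energy, above the complex of the two partners. Beside it stands a barrier of 19.3 kcal/mol at ωB97M-V/def2-TZVP//B3LYP-D3(BJ)/def2-SVP in the gas phase, in electronic energy, above the complex of the two partners.

The path has a single stage. Then we return to C6-C1 and N4-C2. The point at 75% of the stretch of the path in which the bonds change has an electronic energy at B3LYP-D3(BJ)/def2-SVP in the gas phase of 17.7 kcal/mol below the complex of the two partners, with 1.66 Å for C6-C1 (bond order 0.91), 1.91 Å for N4-C2 (0.74).

At 75% of that stretch the path is not yet at its end: the energy there lies 33.6 kcal/mol above the minimum at the product end of the path. The step as a whole has a reaction energy of -51.3 kcal/mol at B3LYP-D3(BJ)/def2-SVP in the gas phase, in electronic energy, between the minima at the two ends of the path.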